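Let us put on the board what the forecaster could see: the two structures, the bonds that change, the level and the medium. What it could not see was any number from the calculation. Here is the reaction as drawn: `FC(F)[CH2:9][OH:6].C[C:3](C(F)F)=[O:4]>>FC(F)[CH:9]=[O:6].C[C@H:3](C(F)F)[OH:4]`. As drawn, from left to right, this step is an uncatalysed transfer of two hydrogens from an alcohol to a carbonyl group. Partner A is `[OH:6][CH2:9]C(F)F`, which bears H9, O6, H6 and C9, and partner B is `C[C:3](=[O:4])C(F)F`, which bears C3 and O4.

We start by reading the labels. C9 carries H9, O6 and a difluoromethyl group, and O6 carries H6. C3 is double bonded to O4 and bears a methyl group and a second difluoromethyl group. H9 must leave C9 and form a new bond to C3, and H6 must leave O6 and form a new bond to O4. C9-O6 rises to a double bond, and C3-O4 drops to a single bond.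

The forecaster reasoned that the two molecules would carry the whole burden of activation alone. The forecaster argued that the strong carbon-hydrogen bond at C9 would make the transfer costly. It expected the difluoromethyl group on C9 to make H9 harder to release. It expected the same group on C3 to make the carbonyl carbon easier to attack. The forecaster concluded that these two effects would roughly cancel and that the barrier would stay close to that of the unsubstituted parent transfer. The forecaster reasoned that the aldehyde would be slightly less stabilized than the ketone and that the step would cost some energy. That cost should nudge the transition state a little toward the product side and still leave it central. The forecaster pictured a nearly symmetric arrangement around H9. The bond forming to C3 should be a touch shorter than the bond breaking from C9.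

Now we turn to the calculation, and we ask first how high the climb is. Unless something else is named, an energy here is an electronic energy at M06-2X/def2-TZVP on geometries from B3LYP-D3(BJ)/def2-SVP in the gas phase and a barrier is counted from the complex of the two partners. The calculation gives a 36.9 kcal/mol barrier at M06-2X/def2-TZVP//B3LYP-D3(BJ)/def2-SVP in the gas phase, in electronic energy, above the complex of the two partners. The blind forecast of 38.0 kcal/mol for the barrier in electronic energy above the complex of the two partners at M06-2X/def2-TZVP//B3LYP-D3(BJ)/def2-SVP in the gas phase came out 1.1 kcal/mol too high, which counts as a hit. For the two ends of the path we can add a 9.8 kcal/mol reaction energy at M06-2X/def2-TZVP//B3LYP-D3(BJ)/def2-SVP in the gas phase, in electronic energy, between the minima at the two ends of the path. As for the route between those ends, the path runs in one stage.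

Next we follow H9 between its two carbons. We begin on C9, with H9-C9 measuring 1.11 Å at the reactant end of the path. At the saddle point the optimised structure has H9-C9 measuring 1.33 Å at the transition state. The forecast of 1.40 Å for H9-C9 came out 0.07 Å too long, which counts as a hit. On the side of C3 the same structure has H9-C3 measuring 1.36 Å. The forecast of 1.37 Å for H9-C3 came out 0.01 Å too long, which counts as a hit. The new bond of H9 ends with H9-C3 measuring 1.11 Å at the product end of the path.

The second hydrogen begins in partner A, with O6-H6 measuring 0.97 Å at the reactant end of the path. The saddle point places it with O6-H6 measuring 1.24 Å at the transition state and H6-O4 measuring 1.15 Å. Its new bond ends with H6-O4 measuring 0.97 Å at the product end of the path.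

We change our measure now. By bond order is meant the Wiberg bond order in the IAO basis, by charge the IAO charge, at B3LYP-D3(BJ)/def2-SVP. For the two forming bonds, the bond order of H9-C3 at the transition state, 0.44, and that of H6-O4, 0.49, are about the same. For the two breaking bonds, the bond order of H9-C9 at the transition state, 0.47, is larger than that of O6-H6, 0.38. The two carbon-oxygen bonds stand at this point with C9-O6 with a bond order of 1.35 at the transition state and C3-O4 with a bond order of 1.29.

Let us look at the partners as wholes. Turning to their frontier orbitals, the gap from the HOMO of partner B to the LUMO of partner A at B3LYP-D3(BJ)/def2-SVP, 8.9 eV, is larger than the gap from the HOMO of partner A to the LUMO of partner B at B3LYP-D3(BJ)/def2-SVP, 6.5 eV. On the charge count at the saddle point, partner A has given up 0.17 e of charge at the transition state, and partner B has taken up 0.17 e of charge at the transition state.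

How far has each bond come? Around H9, H9-C9 has covered 49% of the way to its product bond order at the transition state, and H9-C3 has covered 47% of the way to its product bond order. At the transition state, H9-C9 and H9-C3 are about equally far along. Around H6, H6-O4 has covered 55% of the way to its product bond order at the transition state. H6-O4 and O6-H6 are about equally far along at the transition state. Along the path H6-O4 and H9-C3 change together. The four forming and breaking bonds have made 52% of their change in bond order on average at the transition state. On the overall look of the saddle point, the blind forecast that the transition state would be central holds: the transition state is central.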